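What can be read off before any number is brought in? The reaction as drawn is `CO[C:5]1=[C:2](C)[C@@:10]2(F)[C:6](=O)[O:11][C@@H:3]1[CH:4]=[CH:7]2>>O=[C:6]=[O:11].CO[c:5]1[cH:3][cH:4][cH:7][c:10](F)[c:2]1C`. C10 carries the fluorine, and C2 next to it carries the methyl group. C5 bears the methoxy group and is bonded to C3, which holds a hydrogen. The carbonyl carbon C6 is bonded to C10 and its partner O11 to C3, so a two-atom bridge spans the six-membered carbon ring from C10 to C3. As drawn, from left to right, this step is a retro-Diels-Alder loss of carbon dioxide from the bicyclic adduct of a 2-pyrone and an alkyne. Two bonds must break, C10-C6 and C3-O11, and the bridge leaves as carbon dioxide. What remains is the six-membered ring with fluorine, methyl and methoxy groups on three neighbouring carbons.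

What has to be known now? How high is the saddle point, what separates the two sides in energy, and how far does each number depend on the level? The saddle point and the minima on both sides were optimised at B3LYP-D3(BJ)/def2-SVP, and each further level here is a single point on those geometries. Energies are given in electronic energy at B3LYP-D3(BJ)/def2-SVP in the gas phase and a barrier is counted from the reactant at its lowest located minimum, unless something else is named. For the climb to the saddle point the calculation finds a barrier that comes to 13.7 kcal/mol in electronic energy above the reactant at its lowest located minimum at B3LYP-D3(BJ)/def2-SVP in the gas phase. Between the two sides stands a reaction energy that comes to -53.8 kcal/mol in electronic energy between the separate, relaxed molecules of the two sides at B3LYP-D3(BJ)/def2-SVP in the gas phase.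

Is that barrier tied to this one basis set? Two levels change the basis set, and the first also has no dispersion term in its name. This first one brings a barrier that comes to 13.5 kcal/mol in electronic energy above the reactant at its lowest located minimum at B3LYP/6-31G(d)//B3LYP-D3(BJ)/def2-SVP in the gas phase. For the two sides it brings a reaction energy that comes to -57.6 kcal/mol in electronic energy between the separate, relaxed molecules of the two sides at B3LYP/6-31G(d)//B3LYP-D3(BJ)/def2-SVP in the gas phase. What is the distance from the starting value? Set against B3LYP-D3(BJ)/def2-SVP, B3LYP/6-31G(d)//B3LYP-D3(BJ)/def2-SVP moves the barrier, counted from the reactant at its lowest located minimum, by 0.2 kcal/mol: the two values count as about the same; both barriers are in electronic energy in the gas phase. The companion level, with the dispersion term, gives a barrier that comes to 13.3 kcal/mol in electronic energy above the reactant at its lowest located minimum at B3LYP-D3(BJ)/6-31G(d)//B3LYP-D3(BJ)/def2-SVP in the gas phase. Its figure for the two sides is a reaction energy that comes to -52.0 kcal/mol in electronic energy between the separate, relaxed molecules of the two sides at B3LYP-D3(BJ)/6-31G(d)//B3LYP-D3(BJ)/def2-SVP in the gas phase. And its distance? Set against B3LYP-D3(BJ)/def2-SVP, B3LYP-D3(BJ)/6-31G(d)//B3LYP-D3(BJ)/def2-SVP moves the barrier, counted from the reactant at its lowest located minimum, by 0.4 kcal/mol: the two values count as about the same; both barriers are in electronic energy in the gas phase.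

What happens if the basis set stays and the functional is exchanged? That level yields a barrier that comes to 16.9 kcal/mol in electronic energy above the reactant at its lowest located minimum at PBE0-D3(BJ)/def2-SVP//B3LYP-D3(BJ)/def2-SVP in the gas phase. The two sides then stand apart by a reaction energy that comes to -47.5 kcal/mol in electronic energy between the separate, relaxed molecules of the two sides at PBE0-D3(BJ)/def2-SVP//B3LYP-D3(BJ)/def2-SVP in the gas phase. Once more the comparison: set against B3LYP-D3(BJ)/def2-SVP, PBE0-D3(BJ)/def2-SVP//B3LYP-D3(BJ)/def2-SVP raises the barrier, counted from the reactant at its lowest located minimum, by 3.2 kcal/mol; both barriers are in electronic energy in the gas phase.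

Two levels remain, each with a functional and a basis set of its own. How do they count this saddle point? One of them gives a barrier that comes to 18.8 kcal/mol in electronic energy above the reactant at its lowest located minimum at M06-2X/6-311+G(d,p)//B3LYP-D3(BJ)/def2-SVP in the gas phase. Its count for the two sides is a reaction energy that comes to -51.2 kcal/mol in electronic energy between the separate, relaxed molecules of the two sides at M06-2X/6-311+G(d,p)//B3LYP-D3(BJ)/def2-SVP in the gas phase. Against the starting value, set against B3LYP-D3(BJ)/def2-SVP, M06-2X/6-311+G(d,p)//B3LYP-D3(BJ)/def2-SVP raises the barrier, counted from the reactant at its lowest located minimum, by 5.1 kcal/mol; both barriers are in electronic energy in the gas phase. The last level gives a barrier that comes to 17.3 kcal/mol in electronic energy above the reactant at its lowest located minimum at ωB97X-D/6-311+G(d,p)//B3LYP-D3(BJ)/def2-SVP in the gas phase. For the two sides it has a reaction energy that comes to -53.6 kcal/mol in electronic energy between the separate, relaxed molecules of the two sides at ωB97X-D/6-311+G(d,p)//B3LYP-D3(BJ)/def2-SVP in the gas phase. The final comparison runs the same way: set against B3LYP-D3(BJ)/def2-SVP, ωB97X-D/6-311+G(d,p)//B3LYP-D3(BJ)/def2-SVP raises the barrier, counted from the reactant at its lowest located minimum, by 3.6 kcal/mol; both barriers are in electronic energy in the gas phase.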